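The question: which bonds change in the step `COC(=O)c1ccc([C@@H:9]2[CH:7]=[CH:10][CH2:6][CH:11]=[CH:4]2)cc1>>COC(=O)c1ccc(-[c:9]2[cH:7][cH:10][cH:6][cH:11][cH:4]2)cc1.[H][H]`, and what barrier does that step carry in two kinds of calculation?

The reacting carbon C9 carries the hydrogen H9 and a benzene ring, and that benzene ring holds a methyl ester group para to C9. Within a six-membered ring, C9 is joined to C7 and C4. Each of these two carbons bears one hydrogen and stands in a carbon-carbon double bond: C7 to C10, and C4 to C11. Across the ring from C9 lies the second reacting carbon, C6, a methylene carbon that bears H6 and one unnamed hydrogen and is joined to C10 and C11. No atom of the ester group is among the named atoms.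

The step drawn here, read from left to right, is a loss of dihydrogen from a cyclohexa-1,4-diene to an arene.

Two bonds to hydrogen break, H9-C9 and C6-H6, one at each of the two saturated ring carbons. One bond forms, H9-H6, and it gives dihydrogen, `[H][H]`. Within the ring, C9-C7, C9-C4, C10-C6 and C6-C11, each a single bond as drawn in the reactant, gain double-bond character. C7-C10 and C11-C4, the two double bonds of the reactant as drawn, are in the product bonds of the new ring, drawn alike with the other four. What is new in `COC(=O)c1ccc(-[c:9]2[cH:7][cH:10][cH:6][cH:11][cH:4]2)cc1` is a second benzene ring, built from the six atoms of the diene ring. In it C9 bears the ester-carrying ring and no hydrogen, and C6 bears its unnamed hydrogen alone.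

Both barriers are electronic energies in the gas phase, counted from the reactant at its lowest located minimum, on geometries from B3LYP-D3(BJ)/def2-SVP. 45.2 kcal/mol at B3LYP-D3(BJ)/def2-SVP, 48.7 kcal/mol at ωB97M-V/def2-TZVP: this step's barrier moves by +3.5 kcal/mol between the two. For that change the class's median is +3.6 kcal/mol over 73 steps computed alike; eight of ten lie between +3.2 kcal/mol and +4.0 kcal/mol; this step lies inside that span. Add the class's median to a barrier at B3LYP-D3(BJ)/def2-SVP: in eight of ten or more of these steps the sum lay within 0.4 kcal/mol of the barrier at ωB97M-V/def2-TZVP; on a next step of the class allow for as much. On this step itself 45.2 kcal/mol with the median added gives 48.8 kcal/mol, 0.1 kcal/mol from the 48.7 kcal/mol at ωB97M-V/def2-TZVP: within that allowance.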